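`[CH2:9]=[S+:5][O-:4].C[C:1](C)=[CH:7]c1ncco1`

The ring of five reacting atoms at the transition state, C9, S5, O4, C1 and C7, belongs to this reaction: `[CH2:9]=[S+:5][O-:4].C[C:1](C)=[CH:7]c1ncco1>>C[C:1]1(C)[O:4][S:5][CH2:9][C@@H:7]1c1ncco1`. The transition state is exo.

Which atoms does each partner bring to the reaction? The partner `[CH2:9]=[S+:5][O-:4]` is a chain of three atoms: the methylene carbon C9, doubly bonded to S5, and O4 on S5. As drawn, S5 bears a formal positive charge and O4 a formal negative one. The partner `C[C:1](C)=[CH:7]c1ncco1` brings the two carbons of its double bond. C1 carries two methyl groups. C7 carries one hydrogen and an oxazole ring, joined through the ring carbon that stands between the ring oxygen and the ring nitrogen.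

Which end of the chain meets which end of the double bond? The product `C[C:1]1(C)[O:4][S:5][CH2:9][C@@H:7]1c1ncco1` settles that. Its C9 is bonded to C7, the carbon with the oxazole ring, and its O4 is bonded to C1, the carbon with the two methyl groups.

What happens to the bonds? Two bonds form: C9-C7 and O4-C1. C9-S5 drops to a single bond, and C7-C1 drops to a single bond. S5-O4 is drawn as a single bond on both sides. The drawn product has a five-membered ring that runs from O4 to S5, on to C9 and C7, then through C1 and back to O4. The formal charges on S5 and O4 are gone from the drawing, and the oxazole ring keeps all its bonds as drawn.

How high is the barrier of this step?

Energies are electronic, at B3LYP-D3(BJ)/def2-SVP; the barrier is counted from the complex of the two partners; each number in a solvent rests on single points at the gas-phase geometries and is set against the gas phase; 0.5 kcal/mol or less counts as about the same.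

The calculation finds a barrier of 18.3 kcal/mol in the gas phase for this closure of the ring.

Acetonitrile lowers the barrier by 0.7 kcal/mol in the conductor-like model and lowers it by 1.4 kcal/mol in SMD.

Toluene lowers the barrier by 0.3 kcal/mol in the conductor-like model and lowers it by 0.7 kcal/mol in SMD: the first counts as about the same as in the gas phase.

Acetonitrile and toluene leave the barrier about where the other does, 0.4 kcal/mol apart, both in the conductor-like model.

The charges are IAO charges.

The labelled atoms are C9, S5 and O4 of the three-atom chain and the alkene carbons C1 and C7; at them C9-C7 and O4-C1 are the new bonds, while C9-S5 and C7-C1 each drops to a single bond.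

At the transition state the labelled atoms bear 0.36 e less charge, signs aside, than at the reactant end of the path.

Of every 100 steps computed alike whose labelled atoms bear over 0.10 e less charge, signs aside, at the transition state, acetonitrile in the conductor-like model lowers the barrier in 31, leaves it about the same in 35 and raises it in 34: this step is one of the 31 with the lower barrier; in SMD acetonitrile lowers this step's barrier.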